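I start from the ring of atoms where the bonds change, and the step that holds it is this: `C=CC[N+:2](=[CH2:1])[O-:7].CC[C:4]#[C:8]C(C)=O>>C=CC[N:2]1[CH2:1][C:4](CC)=[C:8](C(C)=O)[O:7]1`. At the saddle point the reacting atoms form a ring of five: C1, N2, O7, C8 and C4.

As drawn, from left to right, this step is a 1,3-dipolar cycloaddition of a nitrone to an alkyne.

Now I read the drawing. C1 is a methylene end, doubly bonded to N2. N2 carries the formal plus charge and a three-carbon chain with a terminal double bond. O7 carries the formal minus charge. In the other molecule, C4 holds an ethyl group and C8 an acetyl group, and C4-C8 is a triple bond. Two bonds form: C1-C4 and O7-C8. C1-N2 drops to a single bond. C4-C8 is a double bond in the product. The product has a five-membered ring of N2, C1, C4, C8 and O7.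

The saddle point and the minima on both sides were optimised at B3LYP-D3(BJ)/def2-SVP, in the gas phase. Those structures stay as they are for every other level, and each other level is a single point on them. I have two questions. How high is the barrier at the level of the optimisation? What does each other level give for the barrier and the reaction energy?

The setting, unless another is named: electronic energy, B3LYP-D3(BJ)/def2-SVP, the gas phase, with a barrier measured from the separated molecules. The calculation gives a 3.7 kcal/mol barrier above the separated molecules, in electronic energy at B3LYP-D3(BJ)/def2-SVP in the gas phase. For the whole step I note a reaction energy of -53.0 kcal/mol between the separate, relaxed molecules of the two sides, in electronic energy at B3LYP-D3(BJ)/def2-SVP in the gas phase.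

I take the basis sets next, one after another. I begin with B3LYP-D3(BJ)/def2-TZVP. Here the step has an 8.5 kcal/mol barrier above the separated molecules, in electronic energy at B3LYP-D3(BJ)/def2-TZVP//B3LYP-D3(BJ)/def2-SVP in the gas phase. Its other figure is a reaction energy of -44.1 kcal/mol between the separate, relaxed molecules of the two sides, in electronic energy at B3LYP-D3(BJ)/def2-TZVP//B3LYP-D3(BJ)/def2-SVP in the gas phase. From B3LYP-D3(BJ)/def2-SVP to B3LYP-D3(BJ)/def2-TZVP//B3LYP-D3(BJ)/def2-SVP the barrier, counted from the separated molecules, rises by 4.8 kcal/mol; both barriers are in electronic energy in the gas phase.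

Now I turn to B3LYP-D3(BJ)/6-31G(d). This level brings a 2.9 kcal/mol barrier above the separated molecules, in electronic energy at B3LYP-D3(BJ)/6-31G(d)//B3LYP-D3(BJ)/def2-SVP in the gas phase. The whole step comes out with a reaction energy of -54.6 kcal/mol between the separate, relaxed molecules of the two sides, in electronic energy at B3LYP-D3(BJ)/6-31G(d)//B3LYP-D3(BJ)/def2-SVP in the gas phase. From B3LYP-D3(BJ)/def2-SVP to B3LYP-D3(BJ)/6-31G(d)//B3LYP-D3(BJ)/def2-SVP the barrier, counted from the separated molecules, moves by 0.8 kcal/mol: the two values count as about the same; both barriers are in electronic energy in the gas phase.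

I stay with that basis set and move to B3LYP/6-31G(d). The saddle point now stands at an 11.0 kcal/mol barrier above the separated molecules, in electronic energy at B3LYP/6-31G(d)//B3LYP-D3(BJ)/def2-SVP in the gas phase. Beside it I write a reaction energy of -46.3 kcal/mol between the separate, relaxed molecules of the two sides, in electronic energy at B3LYP/6-31G(d)//B3LYP-D3(BJ)/def2-SVP in the gas phase. From B3LYP-D3(BJ)/def2-SVP to B3LYP/6-31G(d)//B3LYP-D3(BJ)/def2-SVP the barrier, counted from the separated molecules, rises by 7.3 kcal/mol; both barriers are in electronic energy in the gas phase.

One functional remains, so I finish with PBE0-D3(BJ)/def2-TZVP. The calculation here yields a 6.2 kcal/mol barrier above the separated molecules, in electronic energy at PBE0-D3(BJ)/def2-TZVP//B3LYP-D3(BJ)/def2-SVP in the gas phase. The step as a whole has a reaction energy of -53.3 kcal/mol between the separate, relaxed molecules of the two sides, in electronic energy at PBE0-D3(BJ)/def2-TZVP//B3LYP-D3(BJ)/def2-SVP in the gas phase. From B3LYP-D3(BJ)/def2-SVP to PBE0-D3(BJ)/def2-TZVP//B3LYP-D3(BJ)/def2-SVP the barrier, counted from the separated molecules, rises by 2.5 kcal/mol; both barriers are in electronic energy in the gas phase.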